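`O=[C:9]1[CH2:6]/[C:7](=C\c2ncco2)[O:3]1`

C7 carries an exocyclic double bond to a methine carbon, and that carbon bears an oxazole ring, attached through the ring carbon between nitrogen and oxygen; C6 is a methylene carbon, and C9 holds a carbonyl oxygen. The step as drawn is `O=[C:9]1[CH2:6]/[C:7](=C\c2ncco2)[O:3]1>>O=[C:9]=[O:3].C(c1ncco1)=[C:7]=[CH2:6]`. As drawn, from left to right, this step is a loss of carbon dioxide from a 4-alkylidene beta-lactone to an allene. The reactant `O=[C:9]1[CH2:6]/[C:7](=C\c2ncco2)[O:3]1` has a four-membered ring of C9, C6, C7 and O3, a lactone in which the ring oxygen O3 links the carbonyl carbon C9 to the alkene carbon C7. Two molecules stand on the product side. The first, `O=[C:9]=[O:3]`, is carbon dioxide, built from C9, its carbonyl oxygen and O3. The second, `[CH2:6]=[C:7]=Cc1ncco1`, is the allene, with C7 as its central carbon, C6 as its methylene end, and the oxazole ring on the methine carbon at its other end. C6-C9 breaks and O3-C7 breaks; these are opposite edges of the ring. No bond joins atoms that were apart in the reactant. C6-C7 rises to a double bond, and C9-O3 rises to a double bond. The comparison is of electronic energies in the gas phase; only the level of the energy changes: the geometries are those of B3LYP-D3(BJ)/def2-SVP; reaction energies are differences between the separate, relaxed molecules of the two sides. This step's reaction energy reads 2.0 kcal/mol at M06-2X/def2-TZVP and 3.5 kcal/mol at ωB97M-V/def2-TZVP: a shift of +1.5 kcal/mol. Over 60 counted steps of this class, shifts run from +1.3 kcal/mol to +2.1 kcal/mol in eight cases of ten, with a median of +1.5 kcal/mol; this step is among those counted and lies inside that span. As to a further step of the class, add 1.5 kcal/mol to its reaction energy at M06-2X/def2-TZVP to estimate the one at ωB97M-V/def2-TZVP, give or take 0.6 kcal/mol (how far the span above reaches from its median); what the margin covers is the shift's spread among the counted steps, not the error of either level. On this step 2.0 kcal/mol plus 1.5 kcal/mol gives 3.5 kcal/mol, which is the value computed at ωB97M-V/def2-TZVP to the tenth.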